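As drawn, `C[C:3](=[O:10])[CH:6]=[C:7]=[O:4]` carries a methyl group on the carbonyl carbon C3, whose oxygen is O10. C3 is joined through C6 to the ketene carbon C7, which bears the oxygen O4. In `CCO[C:2]#[CH:8]` the ethoxy group sits on C2, and C8 is the terminal carbon of the triple bond with its one hydrogen. To reach `CCO[c:2]1[o:10][c:3](C)[cH:6][c:7](=[O:4])[cH:8]1`, O10-C2 forms and C7-C8 forms, so a six-membered ring closes that contains one oxygen.

The forecaster reasoned that C7 should be strongly electrophilic and that C8 should be nucleophilic through donation from the ether oxygen. It reasoned that O10 and C2 would pair up in the complementary way. The forecaster judged both partners to be reactive and therefore expected a barrier below that of a cycloaddition between unactivated partners. For the reaction energy, the forecaster argued that pi bonds would be traded for two sigma bonds. It thought that consuming an alkyne and a cumulene should release much energy, and that the product ring should profit from delocalization.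

A convention comes before any value: energies are given in electronic energy at ωB97M-V/def2-TZVP//B3LYP-D3(BJ)/def2-SVP in the gas phase, unless something else is named, and a barrier is counted from the separated molecules. The saddle point then stands at a barrier in electronic energy above the separated molecules at ωB97M-V/def2-TZVP//B3LYP-D3(BJ)/def2-SVP in the gas phase that comes to 9.3 kcal/mol. Regarding this height, the blind forecast of 17.0 kcal/mol for the barrier in electronic energy above the separated molecules at ωB97M-V/def2-TZVP//B3LYP-D3(BJ)/def2-SVP in the gas phase was 7.7 kcal/mol too high. The two sides of the step are separated by a reaction energy in electronic energy between the separate, relaxed molecules of the two sides at ωB97M-V/def2-TZVP//B3LYP-D3(BJ)/def2-SVP in the gas phase that comes to -70.3 kcal/mol. The blind forecast of -50.0 kcal/mol for the reaction energy in electronic energy between the separate, relaxed molecules of the two sides at ωB97M-V/def2-TZVP//B3LYP-D3(BJ)/def2-SVP in the gas phase was 20.3 kcal/mol too high.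

The same saddle point can be quoted in other kinds of energy. Including the vibrational ground state, going from electronic energy to electronic energy with zero-point energy at B3LYP-D3(BJ)/def2-SVP in the gas phase moves the barrier, counted from the separated molecules, by 0.8 kcal/mol, which counts as about the same. One step further, going from electronic energy to enthalpy at B3LYP-D3(BJ)/def2-SVP in the gas phase moves the barrier, counted from the separated molecules, by 0.5 kcal/mol, which counts as about the same. The harmonic treatment yields a barrier in free energy (harmonic, 1 atm) above the separated molecules at ωB97M-V/def2-TZVP//B3LYP-D3(BJ)/def2-SVP in the gas phase that comes to 22.1 kcal/mol. In the treatment of low modes after Grimme, the entropy of each vibration is placed between that of a harmonic oscillator and that of a free rotor, closer to the rotor the softer the vibration, while zero-point energy and enthalpy stay harmonic. With it the calculation arrives at a barrier in free energy (low modes after Grimme, 1 atm) above the separated molecules at ωB97M-V/def2-TZVP//B3LYP-D3(BJ)/def2-SVP in the gas phase that comes to 23.0 kcal/mol. Changing the standard state as well leads to a barrier in free energy (low modes after Grimme, 1 M) above the separated molecules at ωB97M-V/def2-TZVP//B3LYP-D3(BJ)/def2-SVP in the gas phase that comes to 21.2 kcal/mol.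

The level of theory is the next variable: on the geometries optimised at B3LYP-D3(BJ)/def2-SVP, the saddle point's and those of the minima on both sides, the barrier in electronic energy above the separated molecules in the gas phase comes to 2.4 kcal/mol at B3LYP-D3(BJ)/def2-SVP, 1.2 kcal/mol at B3LYP-D3(BJ)/6-31G(d), 5.7 kcal/mol at B3LYP-D3(BJ)/def2-TZVP, 9.1 kcal/mol at ωB97X-D/6-311+G(d,p) and 9.3 kcal/mol at ωB97M-V/def2-TZVP. Continuum solvent comes at the end. For toluene, going from the gas phase to the SMD (solvation model based on density) continuum model of toluene at B3LYP-D3(BJ)/def2-SVP, in electronic energy, raises the barrier, counted from the separated molecules, by 1.7 kcal/mol. For acetonitrile, going from the gas phase to the SMD (solvation model based on density) continuum model of acetonitrile at B3LYP-D3(BJ)/def2-SVP, in electronic energy, raises the barrier, counted from the separated molecules, by 3.2 kcal/mol.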